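On the nitrile ylide `CC[C:1]#[N+:6][CH2-:8]`, C1 carries an ethyl group and C8 is a methylene end with two hydrogens, while on the ketone `CC[C:2](C(F)F)=[O:7]`, C2 carries an ethyl group and a difluoromethyl group beside its double bond to O7. The product side is `CC[C:1]1=[N:6][CH2:8][O:7][C@:2]1(CC)C(F)F`. As drawn, from left to right, this step is a 1,3-dipolar cycloaddition of a nitrile ylide to a carbonyl group.

In the nitrile ylide the heavy atoms run C1, N6, C8, with a triple bond between C1 and N6; the formal charges are plus on N6 and minus on C8. The ketone has no formal charges, and O7 has C2 as its only partner. On the product side two bonds are new: C1-C2 forms between the ethyl-bearing carbon of the ylide and the carbonyl carbon, and C8-O7 forms between the methylene end and the carbonyl oxygen. They close a five-membered ring of C1, N6, C8, O7 and C2. C2-O7 drops to a single bond, and the triple bond of the ylide appears as a double bond in the ring. No bond is gone altogether, and the product has no formal charges. C2 has four different partners, C1, O7, the ethyl group and the difluoromethyl group, and the product is drawn with one fixed handedness at that centre.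

Both levels are run on one set of geometries, from B3LYP-D3(BJ)/def2-SVP; the energies are electronic, in the gas phase; by reaction energy is meant the difference between the separate, relaxed molecules of the two sides. This step's reaction energy reads -59.4 kcal/mol at B3LYP-D3(BJ)/def2-SVP and -65.0 kcal/mol at ωB97M-V/def2-TZVP: a shift of -5.6 kcal/mol. Within the class, over 51 counted steps, the median shift is -6.0 kcal/mol, with eight of ten between -6.5 kcal/mol and -5.2 kcal/mol; this step is among those counted and lies inside that span. Given a further step of the class, the class's rule gives its reaction energy at ωB97M-V/def2-TZVP as the one at B3LYP-D3(BJ)/def2-SVP less 6.0 kcal/mol, give or take 0.8 kcal/mol, as far as that span reaches from the median; the margin tells how well the one level can stand in for the other in this class, not how accurate either is. Worked on this step, -59.4 kcal/mol less 6.0 kcal/mol makes -65.4 kcal/mol; at ωB97M-V/def2-TZVP the calculation gives -65.0 kcal/mol; 0.4 kcal/mol apart, inside the margin.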